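`COC(=O)[N:6]=[N+:4]=[N-:5].COCC[C:3]#[CH:9]>>COCC[c:3]1[n:5][n:4][n:6](C(=O)OC)[cH:9]1`

`COC(=O)[N:6]=[N+:4]=[N-:5].FC(F)(F)OC[C:3]#[CH:9]>>COC(=O)[n:6]1[n:4][n:5][c:3](COC(F)(F)F)[cH:9]1`

The two reactions shown share their class: either one, taken from left to right as drawn, is a 1,3-dipolar cycloaddition of an azide to an alkyne.

The single change between the two reactions lies in the alkyne: it carries a methoxymethyl group in the methoxymethyl member and a trifluoromethoxy group in the trifluoromethoxy member. On the left-hand side of each reaction stand two molecules. One is the azide, the same in both members, a chain of three nitrogen atoms, N6, N4 and N5, with the methoxycarbonyl group on N6 and N5 at the open end. The other is a terminal alkyne, with a hydrogen on C9 and a methylene carbon on C3. On the right-hand side of each reaction stands one molecule, built around a five-membered ring of three nitrogen atoms and two carbon atoms. In both members the right-hand side has two bonds that the left-hand side lacks: N6-C9 forms and N5-C3 forms, and these two close the ring. No pair of atoms bonded on the left-hand side comes apart. C9-C3 is a triple bond on the left-hand side and a ring bond on the right-hand side, and N4-N5 of the azide also becomes a ring bond. The changed group stands on neither C3 nor C9. On both sides of each reaction it is attached to the methylene carbon bonded to C3, further off from the atoms whose bonds change, with that methylene carbon between the group and C3.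

Right-hand side less left-hand side, taken between the separate, relaxed molecules of the two sides: that is either member's reaction energy; reaction energies are ranked with their signs, the more negative being the lower, and not ranked at 1.0 kcal/mol or less apart; structures are not part of the comparison: reactants and products are those optimised at B3LYP-D3(BJ)/def2-SVP for both levels; neither the kind of energy nor the medium changes: each number is an electronic reaction energy in the gas phase.

At M06-2X/def2-TZVP, -64.5 kcal/mol is computed as the reaction energy of the methoxymethyl member, -65.6 kcal/mol as that of the trifluoromethoxy member; the difference comes to 1.1 kcal/mol, and the lower value belongs to the trifluoromethoxy member.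

The methoxymethyl member has a reaction energy of -68.1 kcal/mol at ωB97M-V/def2-TZVP, the trifluoromethoxy member one of -69.1 kcal/mol; the two differ by 1.0 kcal/mol: too close to call.

Run the trifluoromethoxy member's reaction forwards and the methoxymethyl member's backwards, on paper: the energy of that exchange is the trifluoromethoxy member's reaction energy less the methoxymethyl member's.

The shifts from M06-2X/def2-TZVP to ωB97M-V/def2-TZVP are -3.6 kcal/mol (the methoxymethyl member) and -3.5 kcal/mol (the trifluoromethoxy member); the difference reads -1.1 kcal/mol at M06-2X/def2-TZVP and -1.0 kcal/mol at ωB97M-V/def2-TZVP and so changes by 0.1 kcal/mol.

In this class, where 697 pairs of 504 reactions are counted, the median sizes are 3.5 kcal/mol for the shift of a reaction energy and 0.2 kcal/mol for the change of a difference; in eight pairs out of ten the change stays at 0.4 kcal/mol or less; a lower member is named at M06-2X/def2-TZVP in 469 pairs; at ωB97M-V/def2-TZVP that member stays lower in 432, gives way in none, and the call is too close in 37; this pair is one of the pairs counted for the class.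

Looking ahead to the next pair of this class, the difference at ωB97M-V/def2-TZVP can be put equal to the one at M06-2X/def2-TZVP, a rule that is off by 0.4 kcal/mol or less eight times out of ten; the ranking is kept in 432 of 469 ranked pairs; a difference changes by 0.2 kcal/mol in the median, a reaction energy on its own shifts by 3.5 kcal/mol: at least twice as much; the accuracy of either level is not what these counts test.

Carried over unchanged, this pair's difference would be off by 0.1 kcal/mol, within the 0.4 kcal/mol allowed; at M06-2X/def2-TZVP the lower reaction energy belongs to the trifluoromethoxy member; at ωB97M-V/def2-TZVP the call is too close.

How often such an estimate holds was counted on some computed cases of the class; for further cases it may hold less often.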